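In `C[B:7](C)[CH2:5]/[CH:2]=[CH:3]\c1ccccc1>>C[B:7](C)[C@H:3](c1ccccc1)[CH:2]=[CH2:5]`, the bond B7-C3 has to be made and the bond B7-C5 has to be broken. As drawn, from left to right, this step is a 1,3-borotropic shift of an allylboron compound. The reactant is a neutral boron compound with no formal charge anywhere in the drawing. B7 carries two methyl groups and a three-carbon chain, which runs from B7 through the methylene carbon C5 to C2 and on to C3. C2 and C3 are joined by a double bond, and each of them bears one hydrogen. C3 also carries a phenyl ring, and the drawing places that ring and C5 cis across the double bond. Along the chain, B7 and C3 stand three bonds apart, linked through C5 and C2. Four bonds change between these atoms. Two of them involve boron: B7-C3 forms and B7-C5 breaks. The other two lie in the carbon chain: C5-C2 rises to a double bond and C2-C3 drops to a single bond. The drawing moves no hydrogen, and reactant and product are isomers. The two methyl groups stay on B7 and the phenyl ring stays on C3, and the bonds to these groups are unchanged. In the product, B7 again has three bonds to carbon, now with C3 as its chain partner. C3 bears boron, the phenyl ring, C2 and one hydrogen, and it is a stereocentre drawn in one configuration, while C5 is a terminal methylene end on the new double bond. The geometries come from B3LYP-D3(BJ)/def2-SVP; the barriers, electronic energies in the gas phase, count from the reactant at its lowest located minimum. This step's barrier reads 16.7 kcal/mol at B3LYP-D3(BJ)/def2-SVP and 18.5 kcal/mol at B3LYP-D3(BJ)/def2-TZVP, a move by +1.8 kcal/mol. That move has a median of +2.2 kcal/mol in its class (49 steps computed alike) and runs from +1.6 kcal/mol to +2.6 kcal/mol in eight of ten: this step lies inside that span. A next step of this class computed alike: its barrier at B3LYP-D3(BJ)/def2-SVP plus the class's median, give or take 0.6 kcal/mol, is what to expect at B3LYP-D3(BJ)/def2-TZVP: it held in eight of ten or more of these steps. On this step itself 16.7 kcal/mol with the median added gives 18.9 kcal/mol, 0.4 kcal/mol from the 18.5 kcal/mol at B3LYP-D3(BJ)/def2-TZVP: within that allowance; with nothing added the two barriers lie 1.8 kcal/mol apart; this step is one of the 49 steps counted.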